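`C[C:3](C)([S@@+:7](c1ccc(C#N)cc1)[CH2-:4])[CH3:8]>>N#Cc1ccc([S:7][CH3:4])cc1.C[C:3](C)=[CH2:8]`

`COC(OC)[S@@+:7]([CH2-:4])[C:3](C)(C)[CH3:8]>>COC(OC)[S:7][CH3:4].C[C:3](C)=[CH2:8]`

The two reactions drawn here belong to one class: read from left to right, each is an alpha',beta elimination of a free sulfonium ylide over five centres, the ylide carbon taking the beta hydrogen, giving an alkene and a sulfide.

The single change between the two structures is the group on S7. In the 4-cyanophenyl member, S7 bears a carbon of a benzene ring whose cyano group stands para to that carbon; in the dimethoxymethyl member, S7 bears a carbon that carries one hydrogen and two methoxy groups. Everything else in the two reactants is the same. Each is a neutral molecule with a positive sulfur, S7, bonded to a negative methylene carbon, C4. The third substituent on S7 is a tert-butyl group, attached through its quaternary carbon C3; C8 is one of the three methyl carbons of that group, and H8 is one of the hydrogens on C8. In both members H8-C4 forms, H8-C8 breaks, C3-S7 breaks, and C8-C3 rises to a double bond. The changed group stands directly on S7, an atom at which a bond breaks, and none of its own bonds is drawn as changing. The products are isobutene, which holds C3 and C8, and a neutral sulfide in which S7 keeps the changed group and C4 has become a methyl carbon: 4-cyanophenyl methyl sulfide from the 4-cyanophenyl member, dimethoxymethyl methyl sulfide from the dimethoxymethyl member.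

No lower barrier is named where the two lie within 1.0 kcal/mol; one set of geometries, from B3LYP-D3(BJ)/def2-SVP, serves both kinds of energy, and the harmonic frequencies come from there too; either member's barrier starts from the reactant at its lowest located minimum; the level B3LYP-D3(BJ)/def2-SVP and the gas phase apply to every barrier here; for the free energies every molecule counts as an ideal gas at 1 atm and 298.15 K.

The 4-cyanophenyl member comes to a barrier of 9.5 kcal/mol in electronic energy, the dimethoxymethyl member to one of 10.8 kcal/mol, a gap of 1.3 kcal/mol with the 4-cyanophenyl member as the lower.

In free energy one finds a barrier of 7.1 kcal/mol for the 4-cyanophenyl member and of 7.8 kcal/mol for the dimethoxymethyl member, a gap of 0.7 kcal/mol: too close to call.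

The change from electronic energy to free energy moves the 4-cyanophenyl member's barrier by -2.4 kcal/mol and the dimethoxymethyl member's by -3.0 kcal/mol; the gap, the dimethoxymethyl member's barrier less the 4-cyanophenyl member's, goes from +1.3 kcal/mol to +0.7 kcal/mol: a move of 0.6 kcal/mol.

Taking the counted pairs of the class together, 40 pairs of 33 reactions, a gap moves by 0.4 kcal/mol in the median where a barrier moves by 2.1 kcal/mol (sizes alone), and by 0.8 kcal/mol or less in eight pairs of ten; among the 24 pairs with a called gap in electronic energy the order is the same in free energy for 21, the other way round for none and too close to call for 3; this pair is one of those counted.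

With a further pair of the class in view, the gap in electronic energy stands for the gap in free energy, give or take 0.8 kcal/mol in eight cases of ten; a barrier by itself moves by 2.1 kcal/mol in the median, at least twice as far as a gap (0.4 kcal/mol); these numbers leave aside how near the harmonic treatment comes to the truth.

With 0.6 kcal/mol, the move of this pair's gap lies within the allowance of 0.8 kcal/mol; the order of the two is called in electronic energy and too close to call in free energy.

How often such an estimate holds was counted on some computed cases of the class; for further cases it may hold less often.

The electronic barriers are better taken from ωB97M-V/def2-TZVP, which on the same geometries gives 19.3 kcal/mol for the 4-cyanophenyl member and 19.3 kcal/mol for the dimethoxymethyl member. By those values the two barriers are too close to rank.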